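`[CH:3]#[N+:1][O-:4].C[C:5](C)=[CH:7]Cl>>C[C:5]1(C)[CH:3]=[N:1][O:4][C@@H:7]1Cl`

`[CH:3]#[N+:1][O-:4].C[C:5](C)=[CH:7]C=O>>C[C:5]1(C)[CH:3]=[N:1][O:4][C@H:7]1C=O`

Read from left to right, both reactions drawn here are of one class: each is a 1,3-dipolar cycloaddition of a nitrile oxide to an alkene.

The chloro member and the formyl member share their nitrile oxide: C3 carries a hydrogen and is triply bonded to N1, which bears the positive formal charge, while O4 on N1 bears the negative one. They also share the frame of the alkene, a double bond C5-C7 with two methyl groups on C5 and one hydrogen on C7. In both reactions two bonds form, C3-C5 and O4-C7, and none breaks as drawn. The bond C5-C7 drops to a single bond, and C3-N1 drops to a double bond. The one group that is changed stands on C7, an atom that gains a bond: a chlorine atom in the chloro member, a formyl group in the formyl member. Each product is a neutral five-membered ring of C3, N1, O4, C7 and C5, with the two methyl groups on C5 and the chlorine atom or the formyl group on C7.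

The two barriers have one kind of zero: the separated molecules; one set of geometries, from B3LYP-D3(BJ)/def2-SVP, serves both levels; the numbers compared are electronic energies in the gas phase; gaps of 1.0 kcal/mol or less are left uncalled. The barriers at M06-2X/def2-TZVP are 21.9 kcal/mol for the chloro member and 18.5 kcal/mol for the formyl member: the formyl member has the lower one, by 3.4 kcal/mol. At ωB97M-V/def2-TZVP the barrier is 19.4 kcal/mol for the chloro member and 16.3 kcal/mol for the formyl member: the two lie 3.1 kcal/mol apart, and the formyl member has the lower barrier. From M06-2X/def2-TZVP to ωB97M-V/def2-TZVP the chloro member's barrier moves by -2.5 kcal/mol and the formyl member's by -2.2 kcal/mol; the formyl member's barrier less the chloro member's makes a gap of -3.4 kcal/mol before the change and of -3.1 kcal/mol after, a move of 0.3 kcal/mol. With 865 pairs of 961 reactions of this class counted, the sizes of the moves have these medians: 3.1 kcal/mol for a barrier, 0.2 kcal/mol for a gap; for eight of ten gaps the move is 0.6 kcal/mol or less; counted over the 479 pairs whose gap is called at M06-2X/def2-TZVP: the same order at ωB97M-V/def2-TZVP in 462, the other order in none, too close to call in 17; this pair is one of those counted. When a further pair of the class is taken up, what the gap is at M06-2X/def2-TZVP serves as the estimate at ωB97M-V/def2-TZVP, and 0.6 kcal/mol is what eight of ten keep within; the barriers themselves move at least twice as far: 3.1 kcal/mol in the median against 0.2 kcal/mol; the 0.6 kcal/mol comes from the spread of the gaps' moves and holds nothing of the error of either level. Worked on this pair: a move of 0.3 kcal/mol, within the 0.6 kcal/mol that eight of ten keep; the pair's order holds: the formyl member has the lower barrier at M06-2X/def2-TZVP and at ωB97M-V/def2-TZVP.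

How often such an estimate holds was counted on some computed cases of the class; for further cases it may hold less often.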